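`[N-:8]=[N+:7]=[O:6].CCC/[CH:2]=[CH:3]/C>>CCC[C@@H:2]1[O:6][N:7]=[N:8][C@H:3]1C`

`[N-:8]=[N+:7]=[O:6].C/[CH:3]=[CH:2]/CC#N>>C[C@H:3]1[N:8]=[N:7][O:6][C@@H:2]1CC#N`

Taken from left to right as drawn, each of the two reactions is a 1,3-dipolar cycloaddition of nitrous oxide to an alkene.

One group separates the two: the propyl member carries a propyl group on C2, and the cyanomethyl member carries a cyanomethyl group in that place. Left-hand side of each: nitrous oxide, the chain N8, N7, O6, plus an open-chain alkene with its double bond C2-C3 and a methyl group on C3. Right-hand side of each: a single molecule, a five-membered ring running O6, N7, N8, C3, C2. What the right-hand side has and the left-hand side lacks, the same for both members: the new bonds O6-C2 and N8-C3. Gone are the second bonds of two double bonds: C2-C3 drops to a single bond, and O6-N7 drops to a single bond. The changed group sits directly on C2 on each side, an atom whose bonds change. In the cyanomethyl member the cyano group stands one carbon away from C2.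

One definition serves both members: right-hand side less left-hand side, taken between the separate, relaxed molecules of the two sides; structures are not part of the comparison: reactants and products are those of B3LYP-D3(BJ)/def2-SVP, and so are the harmonic frequencies; only the kind of energy changes; level and medium stay B3LYP-D3(BJ)/def2-SVP and the gas phase; which member has the lower, that is the more negative, reaction energy is said only for differences above 1.0 kcal/mol; in the free energies the temperature is 298.15 K and each molecule is an ideal gas at 1 atm; a product that is one molecule has less free motion than the two reactants had, and only the free energy counts that loss of entropy. The reaction energies in electronic energy are -9.8 kcal/mol (the propyl member) and -8.5 kcal/mol (the cyanomethyl member), so that the propyl member lies 1.3 kcal/mol lower. The propyl member's reaction energy in free energy amounts to 4.9 kcal/mol, the cyanomethyl member's to 5.8 kcal/mol: too close to call, the difference being 0.9 kcal/mol. The cyanomethyl member's reaction energy less the propyl member's equals the energy of an exchange on paper, in which the cyanomethyl member's reaction runs forwards and the propyl member's backwards. From electronic energy to free energy, +14.7 kcal/mol is the shift of the propyl member's reaction energy and +14.3 kcal/mol that of the cyanomethyl member's; with its sign, the difference is +1.3 kcal/mol before and +0.9 kcal/mol after the change, 0.4 kcal/mol apart. The count for this class covers 242 pairs built from 211 reactions: a reaction energy shifts by 14.5 kcal/mol in the median, a difference by 0.4 kcal/mol (sizes only); eight in ten differences change by 0.9 kcal/mol at most; a lower member is named in electronic energy in 177 pairs; in free energy that member stays lower in 162, gives way in none, and the call is too close in 15; this pair was itself counted for the class. On a further pair from this class, no correction is applied: the difference in electronic energy is taken over in free energy, and eight times out of ten that misses by 0.9 kcal/mol or less; of the 177 ranked pairs the ranking survives in 162; a difference changes by 0.4 kcal/mol in the median, a reaction energy on its own shifts by 14.5 kcal/mol: at least twice as much; the accuracy of the harmonic treatment is not what these counts test. Held against that rule, this pair's difference changes by 0.4 kcal/mol, within the rule's 0.9 kcal/mol; the propyl member lies lower in electronic energy, while in free energy no lower member can be named.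

How often such an estimate holds was counted on some computed cases of the class; for further cases it may hold less often.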